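`CN(C)C(=O)[CH:7]=[N+:6]=[N-:3].COC[C:4]#[CH:9]>>COC[C:4]1=[CH:9][C@H:7](C(=O)N(C)C)[N:6]=[N:3]1`

`[CH2:7]=[N+:6]=[N-:3].COC[C:4]#[CH:9]>>COC[C:4]1=[CH:9][CH2:7][N:6]=[N:3]1`

One class holds both reactions shown: taken from left to right as drawn, either one is a 1,3-dipolar cycloaddition of a diazo compound to an alkyne.

Same in both reactions: the left-hand side holds two separate molecules, and one of them is the alkyne, with its triple bond between C4 and C9, a methoxymethyl group on C4 and a hydrogen on C9. The other is a diazo compound, with the chain C7, N6, N3, a formal plus charge on N6 and a formal minus charge on N3. The right-hand side holds one molecule, a five-membered ring of C4, C9, C7, N6 and N3, with no formal charges left. New on the right: C7-C9 forms and N3-C4 forms. Gone: the triple bond; C4-C9 is a double bond in the ring, and C7-N6 drops to a single bond. Now the one group that changes, which sits on C7. In the dimethylcarbamoyl member, C7 carries the dimethylcarbamoyl group, attached through its carbonyl carbon, plus one hydrogen; in the hydrogen member, a second hydrogen stands in its place. C7 is itself an atom whose bonds change, so the group sits directly on a reacting atom on both sides: on the diazo carbon at left, on the ring carbon between C9 and N6 at right.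

A reaction energy is, for both members, the difference between the separate, relaxed molecules of the two sides, left-hand side subtracted from right-hand side; which member has the lower, that is the more negative, reaction energy is said only for differences above 1.0 kcal/mol; the structures of reactants and products were optimised once, at B3LYP-D3(BJ)/def2-SVP, and both levels use them; the four reaction energies are electronic energies, computed for the gas phase.

For the reaction energy at M06-2X/def2-TZVP the calculation returns -46.9 kcal/mol for the dimethylcarbamoyl member and -54.6 kcal/mol for the hydrogen member, so that the hydrogen member lies 7.7 kcal/mol lower.

At ωB97M-V/def2-TZVP, -51.9 kcal/mol is computed as the reaction energy of the dimethylcarbamoyl member, -58.9 kcal/mol as that of the hydrogen member: the hydrogen member is lower in reaction energy by 7.0 kcal/mol.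

On paper, the hydrogen member's reaction forwards and the dimethylcarbamoyl member's backwards add up to an exchange, whose energy is the hydrogen member's reaction energy less the dimethylcarbamoyl member's.

On going from M06-2X/def2-TZVP to ωB97M-V/def2-TZVP the reaction energy of the dimethylcarbamoyl member shifts by -5.0 kcal/mol, the one of the hydrogen member by -4.3 kcal/mol; the difference between the two changes by 0.7 kcal/mol, from -7.7 kcal/mol to -7.0 kcal/mol.

From 491 reactions of this class 566 pairs were formed and counted: signs aside, the median is 5.2 kcal/mol for a reaction energy's shift and 0.4 kcal/mol for a difference's change, and 0.7 kcal/mol bounds the change in eight pairs out of ten; for the 446 pairs that can be ranked at M06-2X/def2-TZVP, the ranking at ωB97M-V/def2-TZVP is the same in 436, reversed in none and too close to call in 10; this pair is one of the pairs counted for the class.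

For a pair of the class that was not counted, carry the difference at M06-2X/def2-TZVP over unchanged; eight times out of ten the difference at ωB97M-V/def2-TZVP lies within 0.7 kcal/mol of that; of the 446 ranked pairs the ranking survives in 436; single reaction energies are shifted at least twice as much, 5.2 kcal/mol against 0.4 kcal/mol in the median; whether either level is right in itself, these counts do not say.

Carried over unchanged, this pair's difference would be off by 0.7 kcal/mol, within the 0.7 kcal/mol allowed; the hydrogen member stays the lower member, at M06-2X/def2-TZVP and at ωB97M-V/def2-TZVP.

How often such an estimate holds was counted on some computed cases of the class; for further cases it may hold less often.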